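`O=c1o[cH:2][cH:4][c:9](C(F)(F)F)[cH:5]1.CO[C:1]#[C:7]C>>CO[C:1]1=[C:7](C)[C@@H:5]2C(=O)O[C@H:2]1[CH:4]=[C:9]2C(F)(F)F`

`C[c:9]1[cH:4][cH:2]oc(=O)[cH:5]1.CO[C:1]#[C:7]C>>CO[C:1]1=[C:7](C)[C@H:5]2C(=O)O[C@@H:2]1[CH:4]=[C:9]2C`

Read from left to right, both reactions drawn here are of one class: each is a Diels-Alder reaction of a 2-pyrone with an alkyne.

The trifluoromethyl member and the methyl member share one alkyne and one ring skeleton. The alkyne carries a methoxy group on C1 and a methyl group on C7. The other molecule is a pyrone, a six-membered ring with one oxygen in it and a carbonyl carbon next to that oxygen. Going round this ring, C2 is bonded to the ring oxygen, C4 and C9 come next, and C5 is bonded to the carbonyl carbon.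

Two bonds form in both reactions: C5-C7 and C2-C1. No bond breaks as drawn. The C7-C1 triple bond becomes a double bond, C4-C2 drops to a single bond, C5-C9 drops to a single bond, and C9-C4 rises to a double bond.

The one change is the group on C9: a trifluoromethyl group in the trifluoromethyl member, a methyl group in the methyl member. C9 forms neither new bond; it is bonded directly to C5, one end of the new C5-C7 bond.

Each product is a bridged bicycle with C5 and C2 as its bridgeheads, joined by three bridges of two atoms each. One bridge is the lactone, one is the C7-C1 double bond with its methoxy and methyl groups, and one is the C9-C4 double bond.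

For either member a barrier is the height above the separated molecules; two barriers that lie 1.0 kcal/mol or less apart count as too close to call; each structure is the one optimised at B3LYP-D3(BJ)/def2-SVP, whatever the level of its energy; every barrier below is an electronic energy in the gas phase.

The trifluoromethyl member's barrier stands at 21.3 kcal/mol and the methyl member's at 24.4 kcal/mol at M06-2X/def2-TZVP: the trifluoromethyl member has the lower barrier, by 3.1 kcal/mol.

The trifluoromethyl member comes to a barrier of 20.0 kcal/mol at ωB97M-V/def2-TZVP, the methyl member to one of 23.2 kcal/mol: the two lie 3.2 kcal/mol apart, and the trifluoromethyl member has the lower barrier.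

With the change of level the trifluoromethyl member's barrier moves by -1.3 kcal/mol and the methyl member's by -1.2 kcal/mol; with its sign, as the methyl member's barrier less the trifluoromethyl member's, the gap reads +3.1 kcal/mol and then +3.2 kcal/mol: a move of 0.1 kcal/mol.

With 533 pairs of 315 reactions of this class counted, by size, the median move is 0.5 kcal/mol for a barrier and 0.3 kcal/mol for a gap, and eight gaps of ten move by 0.6 kcal/mol or less; of the 319 pairs whose gap is called at M06-2X/def2-TZVP, the order at ωB97M-V/def2-TZVP is the same in 273, the reverse in none and too close to call in 46; this pair is one of those counted.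

Where a further pair of the class comes in, what the gap is at M06-2X/def2-TZVP serves as the estimate at ωB97M-V/def2-TZVP, and eight of ten stay within 0.6 kcal/mol of that; a single barrier moves further, though by less than twice as much: 0.5 kcal/mol in the median against 0.3 kcal/mol; these numbers are on the change of level alone, not on how true either level is.

Worked on this pair: a move of 0.1 kcal/mol, within the allowance of 0.6 kcal/mol; the order of the two holds, with the trifluoromethyl member the lower at M06-2X/def2-TZVP as at ωB97M-V/def2-TZVP.

How often such an estimate holds was counted on some computed cases of the class; for further cases it may hold less often.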